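`[N-:5]=[N+:9]=[O:1].CC(=O)C1=CC(=O)[CH:4]=[CH:7]C1=O`

Notes to self, reading off the drawing. C4 and C7 are the two carbons of a ring double bond; each carries one hydrogen, and each has a ring ketone carbon as its other carbon neighbour. The six-membered ring holds two ketone groups. The ketone carbon at C7 is bonded to the ring carbon that bears an acetyl group, and the ketone carbon at C4 is bonded to a ring carbon that bears a hydrogen. Drawn in full: `[N-:5]=[N+:9]=[O:1].CC(=O)C1=CC(=O)[CH:4]=[CH:7]C1=O>>CC(=O)C1=CC(=O)[C@H:4]2[N:5]=[N:9][O:1][C@H:7]2C1=O`.

The step drawn here, read from left to right, is a 1,3-dipolar cycloaddition of nitrous oxide to an alkene.

The partner is a chain of three atoms, N5, N9 and O1, drawn with the negative charge on terminal N5 and the positive charge on central N9. Two new bonds form: O1-C7 and N5-C4. C7-C4 drops to a single bond, and O1-N9 drops to a single bond. The product has no formal charges. Its new five-membered ring runs through C4, N5, N9, O1 and C7 and shares C7-C4 with the six-membered ring. C4 and C7 are drawn as stereocentres in the product.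

Barriers are told in electronic energy, at B3LYP-D3(BJ)/def2-SVP; a solvent model enters by single points alone, on the geometries optimised in the gas phase; every barrier is taken from the separated molecules. From a conductor-like polarizable continuum model of acetonitrile to the SMD (solvation model based on density) continuum model of acetonitrile this step's barrier goes from 26.4 kcal/mol to 25.0 kcal/mol, a shift of -1.4 kcal/mol with the change of model. With 284 steps of this class counted, the shifts centre on a median of -1.5 kcal/mol, with eight of ten inside -1.9 kcal/mol to -1.2 kcal/mol; this step belongs to those counted and lies within that span. Should a further step of the class come up, the barrier in the conductor-like model of acetonitrile less 1.5 kcal/mol serves as the estimate of the one in the SMD model of acetonitrile; that estimate has a margin of 0.4 kcal/mol, the farthest that the span runs from its median; the margin tells how well the one model's barrier can stand in for the other's, nothing on either model's accuracy. This step's barrier by the rule is 26.4 kcal/mol less 1.5 kcal/mol, which is 24.9 kcal/mol, and the calculation in the SMD model of acetonitrile has 25.0 kcal/mol; the gap, 0.1 kcal/mol, lies inside the margin; with nothing taken off the gap would be 1.4 kcal/mol.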